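Every bond and every label stays the same on both sides of this step, and one drawing serves for start and end: `O=c1c2c(O)cc(O)cc2oc[c:5]1[C@:2]1([OH:3])[CH2:4][CH2:9][C@@H:7]([OH:1])[CH2:8][CH2:6]1`. You asked what it takes for this ring to move. The moving part is the ring of carbons C2-C4-C9-C7-C8-C6. C2 carries a hydroxyl group through O3 and the chromone through C5, and C7 carries the other ring hydroxyl group through O1. The chromone keeps its fused rings and its phenol hydroxyl groups, and those atoms stay outside the moving set. C2 and C7 lie across the ring from each other. The motion is a cyclohexane ring passing out of its chair. Begin by placing the groups: C5 on C2 is equatorial, O3 on C2 is axial and O1 on C7 is equatorial in the starting chair. Whether this chair is the lower of the two was not computed. Both energies and geometries stem from the neural network potential OrbMol v2.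

A forecaster looked only at the drawing and the motion. The forecaster saw a favourable start, with only the small hydroxyl on C2 standing axial and little strain to release, and judged that the parent ring's cost ought to survive largely intact. H3 was taken to reach the chromone carbonyl oxygen, and that contact, resting mainly on rotation about C2-C5, seemed likely to persist through the motion. Flattening at quaternary C2 was thought to push its substituents toward eclipsing with the C4 and C6 neighbours and add a little to the barrier, while losing the axial contacts of O3 gave some of that back. In the twist-boat, the forecaster pictured O3 and O1 approaching across the ring, with O1 donating to O3 for a modest extra stabilisation of the end. The forecast was therefore a barrier near the parent's and an end a little below the parent's value.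

Here is what the calculation found, energies first and shape after. From the chair the ring goes over to a twist-boat. Gas-phase electronic energy is meant, counted from the starting minimum. The path from one to the other runs through a saddle point 9.2 kcal/mol above the start. A single initial conformer underlies the barrier. On the barrier the forecaster offered 10.8 kcal/mol, which is 1.6 kcal/mol too high. The potential imitates ωB97M-V in def2-TZVPD. The end lies 1.5 kcal/mol above the start, which leaves a barrier of 7.7 kcal/mol for the way back. On the end minus the start the forecaster named 4.6 kcal/mol, which is 3.1 kcal/mol too high.

Now read the shape of the ring along the same path: in the chair the total pucker of the ring is 0.57 Å, at the transition state 0.56 Å, in the twist-boat 0.74 Å. Then turn to the groups at the far ends of the ring, the hydroxyl on C2 and the hydroxyl on C7: at the transition state the contact H3···O1 stands at 2.4 Å; it is 3.9 Å in the chair and 1.9 Å in the twist-boat. In this twist-boat O3 donates the hydrogen bond to O1, so the forecaster's guess that O1 would be the donor did not hold. This is the first leg of a ring inversion; the way on to the other chair was not computed.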